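`C[O:6][C:5](C)(N)/[CH:1]=[CH:2]\C`

A methoxy oxygen that changes its carbon: I start with what the forecaster thought on seeing that. The forecaster pictured O6 bridging the two outer carbons of a three-carbon frame. It reasoned that both carbon-oxygen bonds would be partly made and partly broken there. The forecaster argued that such a shift should gain little from orbital overlap. It pictured a methoxide-like oxygen over a cation-like allyl fragment.

I check the drawing myself. The reactant is `C[O:6][C:5](C)(N)/[CH:1]=[CH:2]\C`. O6 is bonded to C5, and C5 also bears a methyl group and an amino group. C1 and C2 share the double bond. The product is `C[O:6][CH:2](C)/[CH:1]=[C:5](\C)N`. Between the two pictures C5-O6 breaks and C2-O6 forms. C1-C2 drops to a single bond. C5-C1 rises to a double bond. The reacting atoms are C5, C1, C2 and O6, so the ring at the saddle point has four atoms.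

Now the substituents. The forecaster reasoned that the amino group on C5 would take up positive charge as the old bond stretched. It expected this to bring the barrier down against a plain allyl ether. The forecaster judged the barrier to remain costly, since the bridge would be charge-separated. It thought C2, with only a methyl group, would be the poorer cation site. The new bond was expected to be the longer of the two at the saddle point. The forecaster assumed that reactant and product would lie close in energy, so it expected a central transition state.

I turn to the geometry. The calculation gives 2.38 Å for C2-O6 and 2.49 Å for C5-O6 at the transition state. The guess that the new bond would be the longer of the two does not hold. How far has each bond come? One convention before that: the charges are IAO charges and the bond orders are of Wiberg's kind, in the IAO basis, at B3LYP-D3(BJ)/def2-SVP on the data set's geometries. On the forming bond and the breaking bond: C2-O6 has made 25% of its change in bond order at the transition state, and C5-O6 has made 79% of its change in bond order. The oxygen and its old partner come out as O6 with a charge of -0.66 e and C5 with a charge of 0.26 e. For the pair of bonds, the two forming and breaking bonds have made 52% of their change in bond order on average.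

Next, the energies. I fix the convention: unless something else is named, an energy here is an electronic energy at B3LYP-D3/TZVP in the gas phase, and a barrier is counted from the reactant as the data set optimised it on its own. The energies are the RGD1 data set's own, at B3LYP-D3/TZVP; the set assigned the saddle point to this reaction with a trained classifier and reports no path followed from it at a DFT level; bond orders and charges are ours, at B3LYP-D3(BJ)/def2-SVP on the data set's geometries. The calculation gives a 49.3 kcal/mol barrier in electronic energy at B3LYP-D3/TZVP in the gas phase (above the reactant as the data set optimised it on its own). Between the two sides it gives a reaction energy of -2.4 kcal/mol in electronic energy at B3LYP-D3/TZVP in the gas phase (between the molecules of the two sides, each as the data set optimised it on its own). For the way back it gives a reverse barrier of 51.7 kcal/mol in electronic energy at B3LYP-D3/TZVP in the gas phase (above the product as the data set optimised it on its own).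

Now item by item. On the forming bond: the blind forecast of 2.15 Å for C2-O6 at the transition state came out 0.23 Å too short. On the breaking bond: the forecast of 2.05 Å for C5-O6 came out 0.44 Å too short. On the position of the saddle point: the blind forecast that the transition state would be central holds: this is a central transition state. On the height: the blind forecast of 33.0 kcal/mol for the barrier in electronic energy at B3LYP-D3/TZVP in the gas phase (above the reactant as the data set optimised it on its own) came out 16.3 kcal/mol too low.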